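`O=[S:6]1(=O)[CH2:7][C:9](c2ccccc2)=[C:4](C(F)(F)F)[CH2:2]1>>O=[S:6]=O.FC(F)(F)[C:4]([C:9](c1ccccc1)=[CH2:7])=[CH2:2]`

`O=[S:6]1(=O)[CH2:7][C:9](c2ccccc2)=[C:4](c2ncco2)[CH2:2]1>>O=[S:6]=O.c1ccc([C:9](=[CH2:7])[C:4](c2ncco2)=[CH2:2])cc1`

Each of the two reactions drawn here, read from left to right, is a cheletropic loss of sulfur dioxide from a 3-sulfolene to a diene.

The single change between the two structures is the group on C4: the trifluoromethyl member carries a trifluoromethyl group there, and the oxazol-2-yl member carries an oxazol-2-yl group. The trifluoromethyl group is joined to C4 through a carbon that bears three fluorine atoms. The oxazol-2-yl group is a five-membered ring holding one oxygen and one nitrogen, joined to C4 through the ring carbon that stands between those two atoms. Each reactant is a five-membered ring of one sulfur and four carbon atoms. S6 bears two oxygen atoms and is bonded to the methylene carbons C7 and C2. C9 and C4 share the ring double bond, and C9 bears a phenyl group. In both members two bonds break, C7-S6 and C2-S6, and no bond forms between atoms that were unbonded. C9-C4 drops to a single bond, C7-C9 rises to a double bond, and C4-C2 rises to a double bond. The changed group therefore stands on an atom of the ring double bond, next to C2, which loses its bond to sulfur. C4 itself holds no bond to S6. The products of each member are sulfur dioxide and an open-chain diene with C7 and C2 as its methylene ends, the phenyl group on C9 and the member's own group on C4.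

The geometries come from the gas phase for both media; all barriers here are electronic energies from one level, B3LYP-D3(BJ)/def2-SVP; gaps of 1.0 kcal/mol or less are left uncalled; for either member a barrier is the height above the reactant at its lowest located minimum.

In the gas phase, the trifluoromethyl member has a barrier of 20.4 kcal/mol and the oxazol-2-yl member one of 21.0 kcal/mol; at 0.6 kcal/mol apart the two are too close to call.

The trifluoromethyl member comes to a barrier of 22.0 kcal/mol in a conductor-like polarizable continuum model of acetonitrile, the oxazol-2-yl member to one of 23.1 kcal/mol; the trifluoromethyl member's is the lower by 1.1 kcal/mol.

From the gas phase to the conductor-like model of acetonitrile the trifluoromethyl member's barrier moves by +1.6 kcal/mol and the oxazol-2-yl member's by +2.1 kcal/mol: the gap (the oxazol-2-yl member's barrier less the trifluoromethyl member's) goes from +0.6 kcal/mol to +1.1 kcal/mol and so moves by 0.5 kcal/mol.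

With 397 pairs of 293 reactions of this class counted, a gap moves by 0.7 kcal/mol in the median where a barrier moves by 0.9 kcal/mol (sizes alone), and by 1.5 kcal/mol or less in eight pairs of ten; of the 225 pairs whose gap is called in the gas phase, the order is kept in the conductor-like model of acetonitrile by 173, turned round by 1 and too close to call for 51; this pair is one of those counted.

As for a further pair of this class, carry the gap over from the gas phase to the conductor-like model of acetonitrile unchanged and allow 1.5 kcal/mol, which covers eight cases of ten; a barrier by itself moves by 0.9 kcal/mol in the median, more than a gap (0.7 kcal/mol) but less than twice as far; none of these numbers says how accurate the continuum model is.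

Here the gap moves by 0.5 kcal/mol and so lies within the 1.5 kcal/mol that eight of ten keep; too close to call in the gas phase, the pair's order is called in the conductor-like model of acetonitrile: the trifluoromethyl member has the lower barrier.

How often such an estimate holds was counted on some computed cases of the class; for further cases it may hold less often.

The gas-phase barriers are better taken from ωB97M-V/def2-TZVP, which on the same geometries gives 34.6 kcal/mol for the trifluoromethyl member and 36.4 kcal/mol for the oxazol-2-yl member. By those values the trifluoromethyl member has the lower barrier.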